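Both reactions start from the same azide, `Fc1cccc([N:3]=[N+:8]=[N-:4])c1`, a chain of three nitrogens, N3, N8 and N4, with a fluorinated phenyl ring on N3. In one reaction, `Fc1cccc([N:3]=[N+:8]=[N-:4])c1.CCO[C:1](C)=[CH2:2]>>CCO[C@@:1]1(C)[N:3](c2cccc(F)c2)[N:8]=[N:4][CH2:2]1`, the alkene carries a methyl group and an ethoxy group on C1, and C2 is a bare methylene end. In the other, `Fc1cccc([N:3]=[N+:8]=[N-:4])c1.CC(=O)[C:1](C)=[CH2:2]>>CC(=O)[C@:1]1(C)[N:3](c2cccc(F)c2)[N:8]=[N:4][CH2:2]1`, the methyl group stays on C1 and an acetyl group stands where the ethoxy group stood. The one change therefore sits on C1, an atom that gains a bond. N3-C1 forms, N4-C2 forms in the same step, and C1-C2 and N3-N8 each drop to a single bond. The drawn product has a ring of five atoms that runs C1, N3, N8, N4, C2, with a double bond between N8 and N4.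

From these structures the forecaster reasoned that the ethoxy group would be a strong pi donor. It reasoned that this donor would raise the occupied orbital of the alkene and suit the empty orbital of the azide. The forecaster expected the acetyl group to lower both frontier orbitals and to give a weaker orbital match. It argued that the azide would be more nucleophilic at its terminus than electrophilic at N3, but it mistook the two ends: in an azide the substituted nitrogen, here N3, is the nucleophilic end and the terminus is the electrophilic one. The forecaster concluded that the ethoxy member would have the lower barrier, and it guessed a size for the gap as well.

Unless something else is named, an energy here is an electronic energy at ωB97M-V/def2-TZVP on geometries from B3LYP-D3(BJ)/def2-SVP in the gas phase and a barrier is counted from the separated molecules. The blind forecast that the ethoxy member would have the lower barrier does not hold: the barrier in electronic energy above the separated molecules at ωB97M-V/def2-TZVP//B3LYP-D3(BJ)/def2-SVP in the gas phase for the acetyl member, 16.4 kcal/mol, is lower than that for the ethoxy member, 18.8 kcal/mol. On the size of the gap, the blind forecast of 3.0 kcal/mol for the gap by which the ethoxy member would lie below the other, both barriers taken in electronic energy above the separated molecules at ωB97M-V/def2-TZVP//B3LYP-D3(BJ)/def2-SVP in the gas phase, came out 5.4 kcal/mol too large. In the calculation, the barrier in electronic energy above the separated molecules at ωB97M-V/def2-TZVP//B3LYP-D3(BJ)/def2-SVP in the gas phase of the ethoxy member lies 2.4 kcal/mol above that of the acetyl member.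

Attention now passes to the two transition states. The acetyl member has the s-trans arrangement there, with the oxygen of the carbonyl group on the side of its bond to C1 away from the double bond C1-C2. By bond order is meant the Wiberg bond order in the IAO basis, at B3LYP-D3(BJ)/def2-SVP. The bond to ask about is N3-C1, at the atom that carries the changed group. The share of its change in bond order that N3-C1 has made at the transition state of the acetyl member, 29%, is larger than that at the transition state of the ethoxy member, 22%. Across the pair, the two members are about the same in the mean share of their change in bond order that the two forming bonds have made and the share of its change in bond order that N4-C2 has made, all at the transition state. Within the ethoxy member, at the transition state of the ethoxy member, N4-C2 is further along than N3-C1. On how evenly the two forming bonds change, the synchronicity at the transition state of the acetyl member, 0.78, is larger than that at the transition state of the ethoxy member, 0.67. As for the position on the path, the transition state is early in both members.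

The step ends at `CCO[C@]1(C)CN=NN1c1cccc(F)c1` in the ethoxy member and at `CC(=O)[C@@]1(C)CN=NN1c1cccc(F)c1` in the acetyl member. For these two ends, the reaction energy in electronic energy between the separate, relaxed molecules of the two sides at ωB97M-V/def2-TZVP//B3LYP-D3(BJ)/def2-SVP in the gas phase for the acetyl member, -29.5 kcal/mol, is higher than that for the ethoxy member, -30.8 kcal/mol. With the energies taken from the geometry method itself, the barrier in electronic energy above the separated molecules at B3LYP-D3(BJ)/def2-SVP in the gas phase for the acetyl member, 9.7 kcal/mol, is lower than that for the ethoxy member, 11.3 kcal/mol.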